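`CCC/C(C)=[C:1]1\[CH2:3][C:2](=O)[O:4]1`

On a drawing like this I start with what sits on the atoms that will change. C1 carries a double bond out of the ring, and the outer carbon of that double bond bears a methyl group and a propyl chain. C1 has no hydrogen of its own. Its ring neighbours are C3, a methylene carbon with no group on it, and O4, the ring oxygen. C2 is the carbonyl carbon, joined to C3 on one side and to O4 on the other, with its carbonyl oxygen outside the ring. The reaction as drawn is `CCC/C(C)=[C:1]1\[CH2:3][C:2](=O)[O:4]1>>CCCC(C)=[C:1]=[O:4].O=[C:2]=[CH2:3]`. The starting material is a cyclic ester, and its ring has four atoms. In this step the ring comes apart into two molecules, with no outside partner involved. C3-C1 breaks and C2-O4 breaks in the same step. O4-C1 rises to a double bond, and C1 now bears that oxygen and its double bond to the carbon with the methyl and propyl groups. C3-C2 rises to a double bond, and C2 now bears its carbonyl oxygen and a terminal methylene group.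

Of this reaction's class 54 reactions are computed by us and summarised on a card (the numbers of one class's reactions, counted together); each is, as drawn, a [2+2] cycloreversion of a 4-alkylidene beta-lactone to two ketenes; they all start from a beta-lactone with no group at position 3 and an exocyclic double bond at position 4 whose outer carbon bears either one group or methyl and a second group, a 4-isopropylidene beta-lactone with one group at position 3, or a 4-methylene beta-lactone with methyl and a second group at position 3. The level is ωB97M-V/def2-TZVP//B3LYP-D3(BJ)/def2-SVP in the gas phase, the energies are electronic, and a barrier counts from the minimum at the reactant end of the path. The card's median barrier is 49.7 kcal/mol, and eight of ten of its barriers lie between 45.1 kcal/mol and 54.1 kcal/mol. With each member left out in turn, the median of the others misses its barrier by 2.6 kcal/mol on the mean and comes within two kcal/mol for 52% of them. For this reaction, left out of the count, the card says 49.6 kcal/mol. The barrier that the calculation finds for this reaction is 54.3 kcal/mol. The range of eight in ten of the card's barriers has this one over its upper end. Estimate and calculation lie 4.7 kcal/mol apart, the estimate too low; on the mean the card errs by 2.6 kcal/mol, so this miss is the larger. At the saddle point, for C3-C1 the card's middle eight tenths run from 1.61 Å to 1.77 Å, the card's estimate is 1.65 Å, the calculated length 1.64 Å; for C2-O4 the card's middle eight tenths run from 2.32 Å to 2.46 Å, the card's estimate is 2.41 Å, the calculated length 2.46 Å.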